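The bonds to be made and broken stand in the drawn reaction: `C=[C:9](OC)[O:3][CH2:6][NH2:4]>>[O:3]=[CH2:6].C=[C:9](OC)[NH2:4]`. A class here gathers steps in which the same bonds change; in this step a carbon-nitrogen bond forms, a carbon-nitrogen bond breaks, a carbon-oxygen bond breaks and a carbon-oxygen single bond becomes a double bond; its fellow members are steps that start from one molecule, from two public data sets, recomputed here. For the class it counts which bonds change and which of them share an atom, nothing else in the molecule; no member has more than 10 non-hydrogen atoms. C9-N4 has to be made, and C9-O3 and C6-N4 have to be broken, while C6-O3 rises to a double bond. The starting material is a single open-chain molecule. C9 is one carbon of a carbon-carbon double bond, with a terminal methylene as its partner, and it carries a methoxy group beside O3. O3 is the oxygen bridging C9 and C6. C6 is a methylene carbon with two hydrogens, lying between O3 and N4, and N4 is an amino nitrogen with two hydrogens at the end of the chain. In the drawing, two atoms separate C9 from N4: O3 and C6. At the saddle point the four reacting atoms C9, O3, C6 and N4 form a ring. Two molecules come out of the step. One is formaldehyde, `[CH2:6]=[O:3]`, made from C6 and O3 with the two hydrogens of C6. The other, `C=[C:9]([NH2:4])OC`, has the amino group on C9 in the place of O3. Geometries from B3LYP-D3(BJ)/def2-SVP; on them electronic energies in the gas phase, barriers from the minimum at the reactant end of the path. -0.4 kcal/mol: by so much this step's barrier moves from B3LYP/def2-SVP, 60.0 kcal/mol, to B3LYP-D3(BJ)/def2-SVP, 59.6 kcal/mol. The 128 steps of its class computed alike show -0.9 kcal/mol in the median for that change, eight of ten between -2.0 kcal/mol and -0.4 kcal/mol: this step lies at the upper edge of that span. The class moves by -0.9 kcal/mol in the median, by less than its allowance; on a single step the median may help or not; the barrier at B3LYP-D3(BJ)/def2-SVP of a next step computed alike is estimated by its barrier at B3LYP/def2-SVP with the class's median added, give or take 1.1 kcal/mol: the sum lay that near in eight of ten or more of the steps counted. Left as it stands, this step's 60.0 kcal/mol at B3LYP/def2-SVP lies 0.4 kcal/mol from its barrier at B3LYP-D3(BJ)/def2-SVP; with the median added the sum reads 59.1 kcal/mol and misses by 0.5 kcal/mol: within the allowance; for this one step adding the median widens the miss. This step is one of the 128 steps counted.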